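I start with the drawing: `O=[C:4]=[C:5](Cl)Cl.CC(C)(C(F)(F)F)[C:7]#[CH:6]>>CC(C)(C(F)(F)F)[C:7]1=[CH:6][C:4](=O)[C:5]1(Cl)Cl`. Partner A is `O=[C:4]=[C:5](Cl)Cl`, which bears C4 and C5, and partner B is `[CH:6]#[C:7]C(C)(C)C(F)(F)F`, which bears C6 and C7. C5 carries two chlorine atoms. C4 carries the oxygen and stands double-bonded to C5. On the other side, C6 carries one hydrogen atom. C7 carries a carbon with two methyl groups and a trifluoromethyl group on it.

The step drawn here, read from left to right, is a [2+2] cycloaddition of a ketene with an alkyne to a cyclobutenone.

Now I list the changes. Two bonds form: C5-C7 and C4-C6. The product has a ring of four carbon atoms. C5-C4 drops to a single bond. C6-C7 is triple on the left of the arrow and double on the right. I have three questions. Do the two new bonds grow at one pace, or does one come first? Which partner gives electrons? How high is the climb, and where does the step end?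

I go to the saddle point. It has a single imaginary frequency of 284i cm-1. The optimised structure has C5-C7 at 2.87 Å and C4-C6 at 1.78 Å at the transition state. I set beside these C5-C7 at 1.52 Å at the product end of the path and C4-C6 at 1.49 Å.

Lengths are one measure. Bond orders are the next, and I fix their meaning now: the charges are IAO charges and the bond orders are of Wiberg's kind, in the IAO basis, at B3LYP-D3(BJ)/def2-SVP. Which new bond has come further? At the transition state, C4-C6 is further along than C5-C7. The structure has C5-C7 with a bond order of 0.10 at the transition state and C4-C6 with a bond order of 0.50. In terms of progress, C5-C7 has made 10% of its change in bond order, and C4-C6 has made 48% of its change in bond order. I note a synchronicity of 0.35 at the transition state. The motion at the saddle point speaks too: C4-C6 makes up 97% of the stretching of the two forming bonds in the imaginary mode.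

And the two bonds that lose order? Here I find C5-C4 with a bond order of 1.44 at the transition state and C6-C7 with a bond order of 2.35. Where between the two ends does this point lie? The two forming bonds have made 29% of their change in bond order on average, and the transition state is early.

Next, the electrons. Which way do they go? Partner B has given up 0.28 e of charge at the transition state, and partner A has taken up 0.28 e of charge at the transition state. I check the frontier orbitals as well: the gap from the HOMO of partner A to the LUMO of partner B at B3LYP-D3(BJ)/def2-SVP, 7.2 eV, is larger than the gap from the HOMO of partner B to the LUMO of partner A at B3LYP-D3(BJ)/def2-SVP, 5.2 eV.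

That settles the shape, so I turn to energy. Unless the sentence names something else, read every energy as electronic energy at ωB97M-V/def2-TZVP on geometries from B3LYP-D3(BJ)/def2-SVP in the gas phase and every barrier as measured from the complex of the two partners. How high is the climb? The calculation gives a barrier of 20.7 kcal/mol at ωB97M-V/def2-TZVP//B3LYP-D3(BJ)/def2-SVP in the gas phase, in electronic energy, above the complex of the two partners. Where does the step end? It ends, in the calculation, with a reaction energy of -52.4 kcal/mol at ωB97M-V/def2-TZVP//B3LYP-D3(BJ)/def2-SVP in the gas phase, in electronic energy, between the minima at the two ends of the path.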